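Note to self on this one. Reading `C[C:2]1=[CH:3][CH:9]=[CH:5]CC1.C[C:6]#[C:7]C#N>>C[C@:2]12CC[C@H:5]([CH:9]=[CH:3]1)[C:6](C)=[C:7]2C#N` as drawn: a methyl group sits on C2 of the six-membered ring, C5 carries a hydrogen and has a ring methylene next to it, C6 carries a methyl group, and C7 carries the cyano group.

As drawn, from left to right, this step is a Diels-Alder reaction with an alkyne as the dienophile.

C2-C7 and C5-C6 form as new bonds. C3-C9 rises to a double bond, while C2-C3 and C9-C5 each drop to a single bond. C6-C7 is a triple bond on the left and a double bond on the right. At the transition state the reacting atoms form a ring of six atoms.

The forecaster mistakenly reasoned that the cyano group would make C7 the electron-poor end of the triple bond, when that end is in fact the far carbon, C6. It reasoned that the methyl group on C2 would enrich the diene. It thought that joining C2 to C7 would give the better frontier-orbital match. The forecaster judged that a cyclohexadiene would be a somewhat reluctant diene. It thought that an alkyne would be a little less reactive than the matching alkene. The forecaster concluded that these points would fix the height of the barrier.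

For the energy of the step, the forecaster reasoned that two pi bonds would be exchanged for two sigma bonds. It expected partial loss of conjugation to cost something. It thought that the rigid bicyclic frame would temper the release of energy.

Now the numbers, and here the level is ωB97M-V/def2-TZVP//B3LYP-D3(BJ)/def2-SVP in the gas phase, energies are told in electronic energy and a barrier is measured from the separated molecules, save where something else is named. The saddle point comes out with a barrier of 22.1 kcal/mol in electronic energy above the separated molecules at ωB97M-V/def2-TZVP//B3LYP-D3(BJ)/def2-SVP in the gas phase. The blind forecast of 23.0 kcal/mol for the barrier in electronic energy above the separated molecules at ωB97M-V/def2-TZVP//B3LYP-D3(BJ)/def2-SVP in the gas phase turned out 0.9 kcal/mol too high, which counts as a hit.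

Next question: where does the count start? Starting from the pair already in contact, the same saddle point has a barrier of 27.0 kcal/mol in electronic energy above the complex of the two partners at ωB97M-V/def2-TZVP//B3LYP-D3(BJ)/def2-SVP in the gas phase. For the geometry's own method, counted from the complex of the two partners the barrier in electronic energy at B3LYP-D3(BJ)/def2-SVP in the gas phase is 6.7 kcal/mol higher than counted from the separated molecules. The depth of the complex is no sharp number here: in a double-zeta basis close partners borrow each other's basis functions, and that lowers both the complex and the transition state by a few kcal/mol against the separated molecules.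

Next I keep the structures and swap the method. Keeping the structures of the saddle point and of the minima on both sides as B3LYP-D3(BJ)/def2-SVP gave them, the barrier in electronic energy above the separated molecules in the gas phase is 14.2 kcal/mol at B3LYP-D3(BJ)/def2-SVP, 23.6 kcal/mol at B3LYP/6-31G(d), 20.2 kcal/mol at M06-2X/6-311+G(d,p), 18.7 kcal/mol at M06-2X/6-31G(d) and 22.1 kcal/mol at ωB97M-V/def2-TZVP. Taking these one at a time, going from B3LYP-D3(BJ)/def2-SVP to B3LYP/6-31G(d)//B3LYP-D3(BJ)/def2-SVP, in electronic energy in the gas phase, raises the barrier, counted from the separated molecules, by 9.4 kcal/mol. In the same way, going from B3LYP-D3(BJ)/def2-SVP to M06-2X/6-31G(d)//B3LYP-D3(BJ)/def2-SVP, in electronic energy in the gas phase, raises the barrier, counted from the separated molecules, by 4.5 kcal/mol. The remaining comparison: going from B3LYP-D3(BJ)/def2-SVP to M06-2X/6-311+G(d,p)//B3LYP-D3(BJ)/def2-SVP, in electronic energy in the gas phase, raises the barrier, counted from the separated molecules, by 6.0 kcal/mol.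

Continuum media come last. With the opening model, the barrier, counted from the separated molecules, moves by 0.1 kcal/mol on the way from the gas phase into a conductor-like polarizable continuum model of acetonitrile, at B3LYP-D3(BJ)/def2-SVP, in electronic energy: the two values count as about the same. With its partner, the barrier, counted from the separated molecules, moves by 0.7 kcal/mol on the way from the gas phase into the SMD (solvation model based on density) continuum model of acetonitrile, at B3LYP-D3(BJ)/def2-SVP, in electronic energy: the two values count as about the same. Changing the medium, the barrier, counted from the separated molecules, moves by 0.0 kcal/mol on the way from the gas phase into a conductor-like polarizable continuum model of toluene, at B3LYP-D3(BJ)/def2-SVP, in electronic energy: the two values count as about the same. In the remaining case, the barrier, counted from the separated molecules, rises by 1.5 kcal/mol on the way from the gas phase into the SMD (solvation model based on density) continuum model of toluene, at B3LYP-D3(BJ)/def2-SVP, in electronic energy.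

Last, where the step leads. The path shows a -42.7 kcal/mol reaction energy in electronic energy between the minima at the two ends of the path at B3LYP-D3(BJ)/def2-SVP in the gas phase. It also has a -47.9 kcal/mol reaction energy in electronic energy between the minima at the two ends of the path at ωB97M-V/def2-TZVP//B3LYP-D3(BJ)/def2-SVP in the gas phase. The two sides show a -52.8 kcal/mol reaction energy in electronic energy between the separate, relaxed molecules of the two sides at ωB97M-V/def2-TZVP//B3LYP-D3(BJ)/def2-SVP in the gas phase. The blind forecast of -48.0 kcal/mol for the reaction energy in electronic energy between the separate, relaxed molecules of the two sides at ωB97M-V/def2-TZVP//B3LYP-D3(BJ)/def2-SVP in the gas phase turned out 4.8 kcal/mol too high.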